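Which bonds have to be made and which have to give way in `CC[CH:4]=[C:2]=O.CC(C)[C:3](C)=[C:5]=O>>CC[C@H:4]1[C:2](=O)[C@:3](C)(C(C)C)[C:5]1=O`?

As drawn, from left to right, this step is a [2+2] cycloaddition of two ketenes to a cyclobutane-1,3-dione.

What is new on the product side? C4-C5 forms, and C2-C3 forms. Each new bond joins a carbon of one ketene to a carbon of the other. C4 and C2 come from the ketene on the left, C3 and C5 from the ketene on the right.

What gives way? Each ketene contributes its carbon-carbon double bond. C4-C2 drops to a single bond, and C3-C5 drops to a single bond.

What are the two molecules on the left? Both are ketenes, and each carries its substituents on the end carbon. In the smaller ketene that end carbon is C4, which bears an ethyl group and a hydrogen. In the larger ketene it is C3, which bears a methyl group and an isopropyl group. C2 and C5 are the central ketene carbons, each with its oxygen.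

What stands on the right? The product is one molecule with a four-membered ring. C2 and C5 are its two ketone carbons, and they lie opposite each other in the ring. C4 and C3 are stereocentres, each drawn with a defined configuration, and C3 is a quaternary carbon.

Throughout this class two molecules become one; everything here is at B3LYP-D3(BJ)/def2-SVP in the gas phase, the geometries and harmonic frequencies too; both reaction energies are differences between the separate, relaxed molecules of the two sides, product side less reactant side; free energies are for ideal gases at 298.15 K, each species at 1 atm.

For this step the calculation gives a reaction energy of -32.7 kcal/mol in electronic energy and of -15.4 kcal/mol in free energy: its correction is +17.3 kcal/mol.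

Two molecules end as one, so free motion has turned into vibration: the entropy term alone comes to +14.7 kcal/mol; beside the entropy term stands +2.6 kcal/mol of zero-point energy and thermal enthalpy.

Leaving the class aside and counting all 22,021 computed steps in which two molecules become one, none larger than 28 non-hydrogen atoms, the middle one of the corrections is +18.1 kcal/mol; four in five stay between +16.1 kcal/mol and +19.7 kcal/mol; where no class is known, add 18.1 kcal/mol to the electronic reaction energy and keep a margin of 2.0 kcal/mol. The margin is too narrow for some kinds of joining, though, whose correction is only about 15 kcal/mol.

Counting this class alone, 52 steps give a median correction of +16.6 kcal/mol, four in five between +15.8 kcal/mol and +17.3 kcal/mol; the step told here stands at the upper end of that range.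

With the class known, add 16.6 kcal/mol to a further step's electronic reaction energy to get the one in free energy, with a margin of 0.8 kcal/mol, as far as that range reaches from the median; neither margin says how accurate a reaction energy is at this level: each measures the spread of the correction.

The coarser rule, worked on this step, gives -14.6 kcal/mol where the calculation has -15.4 kcal/mol: 0.8 kcal/mol apart, inside the coarser rule's margin of 2.0 kcal/mol.

The class's rule on this step: -32.7 kcal/mol plus 16.6 kcal/mol gives -16.1 kcal/mol, 0.7 kcal/mol from the computed -15.4 kcal/mol, inside the class's margin of 0.8 kcal/mol; here the class's rule comes nearer.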